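On seeing the two structures, the forecaster thought of a ring closure in which the two molecules join at both ends. The structures themselves show what has to happen. In the reaction `C[C:9]#[N+:8][O-:6].CS[CH:7]=[CH2:1]>>CS[C@@H:7]1[C:9](C)=[N:8][O:6][CH2:1]1`, the linear three-atom unit C9, N8, O6 meets the carbon-carbon double bond of the other molecule, and partner A is `C[C:9]#[N+:8][O-:6]`, which bears O6, N8 and C9, and partner B is `[CH2:1]=[CH:7]SC`, which bears C1 and C7. C9-C7 forms and O6-C1 forms, so a five-membered ring closes in the product `CS[C@H:7]1[CH2:1][O:6][N:8]=[C:9]1C`. C9-N8 drops to a double bond, and C7-C1 drops to a single bond. The methylthio group stands on C7, and C1 is the unsubstituted methylene end.

The forecaster reasoned that the methylthio group would push nucleophilic character onto the terminal carbon of the alkene, while the carbon end of the other molecule should be its most electrophilic site. The pairing at hand was thought to be the opposite of the electronically better one, so polar help should be weaker and the barrier should be raised above that for a plain alkene of the same kind. The forecaster argued that the electronic part of the climb would be small and that the cost of bringing two molecules together would make up the larger part of the free energy. With a poor polar match, the two new bonds were expected to differ only mildly in their progress. The forecaster assumed that the carbon-carbon contact would be the tighter one, and it reasoned that the oxygen-carbon contact would be somewhat longer. The forecaster judged that both contacts would still be distant from their final values and that the reaction would be exergonic, so the saddle point should lie early.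

Geometry comes before energy. The optimised saddle point, whose reacting atoms form a ring of five atoms, has a C9-C7 distance of 2.18 Å at the transition state. The forecast of 2.20 Å for C9-C7 came out 0.02 Å too long, which counts as a hit. The second contact of the same structure appears as an O6-C1 distance of 2.27 Å. On this oxygen-carbon contact, the forecast of 2.35 Å for O6-C1 came out 0.08 Å too long, which counts as a hit. For reference, the ring as it stands once closed has a C9-C7 distance of 1.51 Å at the product end of the path and an O6-C1 distance of 1.44 Å.

How far the bonding itself has come is a separate question, and it needs a definition: by bond order is meant the Wiberg bond order in the IAO basis, by charge the IAO charge, at B3LYP-D3(BJ)/def2-SVP. In the calculation, C9-C7 has made 32% of its change in bond order at the transition state, and O6-C1 has made 28% of its change in bond order. The average is stated as follows: the two forming bonds have made 30% of their change in bond order on average. As to the place of the saddle point on the path, the blind forecast that the transition state would be early holds: the transition state is early.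

The energies remain, and their convention has to be fixed: energies are given in free energy (low modes after Grimme, 1 atm) at PBE0-D3(BJ)/def2-TZVP//B3LYP-D3(BJ)/def2-SVP in the gas phase, unless something else is named, and a barrier is counted from the separated molecules. A split of the electronic climb into its parts is available: the 21.5 kcal/mol of electronic energy to distort partner A, the 6.7 kcal/mol of electronic energy to distort partner B and the electronic interaction energy of -16.5 kcal/mol between them add up to the barrier of 11.7 kcal/mol in electronic energy above the separated molecules at B3LYP-D3(BJ)/def2-SVP in the gas phase. The ring closure as a whole carries a -28.0 kcal/mol reaction energy in free energy (low modes after Grimme, 1 atm) between the separate, relaxed molecules of the two sides at PBE0-D3(BJ)/def2-TZVP//B3LYP-D3(BJ)/def2-SVP in the gas phase. For the climb to the saddle point, the calculation arrives at a barrier in free energy (low modes after Grimme, 1 atm) above the separated molecules at PBE0-D3(BJ)/def2-TZVP//B3LYP-D3(BJ)/def2-SVP in the gas phase that comes to 27.2 kcal/mol. Set against this number, the blind forecast of 24.0 kcal/mol for the barrier in free energy (low modes after Grimme, 1 atm) above the separated molecules at PBE0-D3(BJ)/def2-TZVP//B3LYP-D3(BJ)/def2-SVP in the gas phase came out 3.2 kcal/mol too low.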